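Let us begin with what the forecaster had on the board: the two drawn molecules, the list of bonds that change, the level and the medium. It had no length, no energy and no bond order from any calculation. To fix names, partner A is `C[N-:8][N+:9]#[C:6]C(=O)OC`, which bears C6, N8 and N9, and partner B is `C[C:4]#[C:3]Br`, which bears C3 and C4. In partner A, C6 carries the ester group and N8 carries a methyl group and the formal negative charge, with N9 between them. In partner B, C3 carries the bromine and C4 a methyl group. The bond C6-C4 forms and the bond N8-C3 forms, so a five-membered ring closes, and we get `COC(=O)c1nn(C)c(Br)c1C`.

Now the reasoning from the drawing alone. The forecaster reasoned that the ester group pulls electron density from C6 and makes that end the electrophilic one. It reasoned that N8 would be the nucleophilic end. On the alkyne, the forecaster thought that bromine leaves C3 the more positive carbon, and that C4 would be the richer one. Both pairings should then be matched, and the forecaster expected that matching to ease the climb. The forecaster expected the carbon-carbon contact to be the shorter of the two at the saddle point. It reasoned that a forming bond from nitrogen to a carbon bearing a halogen would stay long. For the barrier, the forecaster assumed a reactive dipole meeting an activated alkyne, and it expected a cost for ordering two partners. As to position, the forecaster judged that the new bonds would still be long while the pi bonds would already be distorted, and it concluded that the transition state should be central.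

We turn to the optimised saddle point, where the reacting atoms form a ring of five atoms, and we start with geometry. On the carbon-carbon side we find C6-C4 measuring 2.39 Å at the transition state. The forecast of 2.22 Å for C6-C4 is 0.17 Å shorter than the calculated value. On the nitrogen side the structure has N8-C3 measuring 2.41 Å. For this contact, the forecast of 2.42 Å for N8-C3 is 0.01 Å longer than the calculated value and counts as a hit.

Next we ask how high the saddle point lies. A word on conventions: the level is B3LYP-D3(BJ)/def2-TZVP//B3LYP-D3(BJ)/def2-SVP in the gas phase and the energies are given in free energy (low modes after Grimme, 1 atm), unless something else is named; a barrier is counted from the complex of the two partners. The climb comes out as a 14.8 kcal/mol barrier in free energy (low modes after Grimme, 1 atm) above the complex of the two partners at B3LYP-D3(BJ)/def2-TZVP//B3LYP-D3(BJ)/def2-SVP in the gas phase. Set against that number, the blind forecast of 19.0 kcal/mol for the barrier in free energy (low modes after Grimme, 1 atm) above the complex of the two partners at B3LYP-D3(BJ)/def2-TZVP//B3LYP-D3(BJ)/def2-SVP in the gas phase lies 4.2 kcal/mol over the calculated value.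

What remains is how far the bonding has come at that point. Here bond orders are Wiberg bond orders in the IAO basis, at B3LYP-D3(BJ)/def2-SVP. In the calculation, C6-C4 has made 16% of its change in bond order at the transition state, and N8-C3 has made 14% of its change in bond order. Across the pair, the two forming bonds have made 15% of their change in bond order on average. On the place of the saddle point along the path, the blind forecast that the transition state would be central does not hold: the transition state is early.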